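I start with what the forecaster could see: the structures, the bonds that change, the level, the medium and the question asked. It saw no number from the calculation. I hold to that view for now.

Here is the step: `[CH:9]#[N+:1][NH-:2].c1cc(C[C:3]#[CH:5])co1>>c1cc(C[c:3]2[nH:2][n:1][cH:9][cH:5]2)co1`.

The step drawn here, read from left to right, is a 1,3-dipolar cycloaddition of a nitrile imine to an alkyne.

Partner A is `[CH:9]#[N+:1][NH-:2]`, which bears N1, N2 and C9, and partner B is `[CH:5]#[C:3]Cc1ccoc1`, which bears C3 and C5.

I read the structures. C9 is triply bonded to N1. N1 carries a formal positive charge, and N2 carries a formal negative one and a hydrogen. C3 is triply bonded to C5. C3 also bears a methylene group, and that methylene links to a furan ring. Two bonds form, C9-C5 and N2-C3. The product has a five-membered ring of C3, N2, N1, C9 and C5. The furan ring stays as drawn.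

Now the forecaster's reasoning, in three parts. The barrier comes first. The forecaster reasoned that the substituent on C3 would release electrons weakly. It expected the barrier to stay close to that of a bare alkyne. It thought an alkyne should react less readily than an alkene because the pi system must bend. From this it guessed a figure for the barrier above the complex of the two partners.

The lengths come next. The forecaster reasoned that C9 would be the more reactive end of the dipole. It expected C9-C5 to be the shorter forming bond at the saddle point and N2-C3 the longer, and it guessed a length for each.

Then the look of the saddle point. The forecaster pictured the new bonds as still long there. It pictured the alkyne as bent only part way toward the ring. It concluded that the transition state would be central.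

I leave the forecast there and turn to the calculation. How many stages does the path have? The path has a single stage.

Before any energy, I fix the convention: unless something else is named, an energy here is an electronic energy at ωB97M-V/def2-TZVP on geometries from B3LYP-D3(BJ)/def2-SVP in the gas phase and a barrier is counted from the complex of the two partners.

I go to the saddle point and take the carbon-carbon contact. The optimised structure has C9-C5 at 2.30 Å at the transition state. The forecast of 2.20 Å for C9-C5 was 0.10 Å too short, which counts as a hit.

Now the carbon-nitrogen contact. The same structure has N2-C3 at 2.47 Å. As for this distance, the forecast of 2.45 Å for N2-C3 was 0.02 Å too short, which counts as a hit.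

At the other end of the path, the ring carries C9-C5 at 1.42 Å at the product end of the path and N2-C3 at 1.36 Å.

Distances alone leave me short, so I need a second yardstick: by bond order is meant the Wiberg bond order in the IAO basis, by charge the IAO charge, at B3LYP-D3(BJ)/def2-SVP. The saddle point has C9-C5 with a bond order of 0.24 at the transition state and N2-C3 with a bond order of 0.18. Among the bonds already present, I note N1-N2 with a bond order of 1.50, C9-N1 with a bond order of 2.13 and C5-C3 with a bond order of 2.64.

How far along are the new bonds? C9-C5 stands at 18% of its change in bond order, and N2-C3 stands at 14% of its change in bond order. On average the two forming bonds stand at 16% of their change in bond order.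

That brings me to the look of the saddle point. The blind forecast that the transition state would be central does not hold: the saddle point is early.

Now the energy. What does it take to bring the partners into this shape? The 10.2 kcal/mol of electronic energy to distort partner A, the 5.2 kcal/mol of electronic energy to distort partner B and the electronic interaction energy of -9.5 kcal/mol between them add up to the barrier of 5.9 kcal/mol in electronic energy above the separated molecules at B3LYP-D3(BJ)/def2-SVP in the gas phase. The electronic distortion energy of partner B at B3LYP-D3(BJ)/def2-SVP in the gas phase, 5.2 kcal/mol, is smaller than that of partner A, 10.2 kcal/mol.

I check the whole step next. It comes with a -107.1 kcal/mol reaction energy between the minima at the two ends of the path, in electronic energy at ωB97M-V/def2-TZVP//B3LYP-D3(BJ)/def2-SVP in the gas phase.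

One height remains. The saddle point stands at a barrier of 13.9 kcal/mol above the complex of the two partners, in electronic energy at ωB97M-V/def2-TZVP//B3LYP-D3(BJ)/def2-SVP in the gas phase. The blind forecast of 17.5 kcal/mol for the barrier in electronic energy above the complex of the two partners at ωB97M-V/def2-TZVP//B3LYP-D3(BJ)/def2-SVP in the gas phase was 3.6 kcal/mol too high.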